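Problem as set: for `C=[CH:1][N:9](C)[C:4](O)=[O:2]>>C=[CH:1][O:2]/[C:4](O)=[N:9]\C`, how high is the barrier above the reactant, and what kind of transition state is this in terms of position? Use the following convention. The saddle point and the energies are the RGD1 data set's: electronic energies at B3LYP-D3/TZVP in the gas phase, each side as the set optimised it. The set assigned the saddle point to this reaction with a trained classifier and reports no path followed from it at a DFT level. Bond orders (Wiberg, IAO basis) and IAO charges are ours, at B3LYP-D3(BJ)/def2-SVP on the set's geometries.

Solution. Read the structures side by side. In the reactant the vinyl carbon C1 is bonded to N9, which also bears a methyl group and the carboxyl carbon C4. In the product C1 is bonded to O2. So N9-C1 breaks and C1-O2 forms. C4-O2 drops to a single bond, and N9-C4 rises to a double bond. The reacting atoms C1, N9, C4 and O2 make a ring of four atoms at the saddle point.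

What to anticipate from the structures alone? The forecaster reasoned that a ring this small would force poor overlap on the forming and breaking bonds. It reasoned that the delocalisation of the nitrogen lone pair into the carbonyl group would be partly given up, and that the vinyl group could not help the migrating carbon. The forecaster pictured the migrating carbon sitting almost evenly between nitrogen and oxygen, with both bonds expected to be stretched. The nitrogen bond was expected to be the shorter one because it was thought to begin shorter.

Geometry question: the calculation gives 1.77 Å for C1-O2 and 1.88 Å for N9-C1 at the transition state. The guess that the nitrogen bond would be the shorter one did not hold. On the forming bond: the forecast of 2.00 Å for C1-O2 came out 0.23 Å too long. On the breaking bond: the forecast of 1.92 Å for N9-C1 came out 0.04 Å too long, which counts as a hit.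

Position question: C1-O2 has made 51% of its change in bond order, and N9-C1 has made 56% of its change in bond order. This is a central transition state.

Energy question: the calculation gives a 76.8 kcal/mol barrier above the reactant. On that height: the blind forecast of 45.0 kcal/mol for the barrier came out 31.8 kcal/mol too low. The calculation also gives a reaction energy of 29.2 kcal/mol. For the back reaction it gives a 47.6 kcal/mol reverse barrier above the product.

Answer: a barrier of 76.8 kcal/mol above the reactant at B3LYP-D3/TZVP; a central transition state.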